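Take the ring of reacting atoms in `CC(=O)[C:6]#[N+:4][O-:1].CC[C:8]#[C:5]C(=O)OC>>CC[c:8]1[o:1][n:4][c:6](C(C)=O)[c:5]1C(=O)OC`: at the saddle point it holds five atoms, O1, N4, C6, C5 and C8. The step drawn here, read from left to right, is a 1,3-dipolar cycloaddition of a nitrile oxide to an alkyne.

What are the two molecules? The one on the left, `CC(=O)[C:6]#[N+:4][O-:1]`, is the nitrile oxide. Its reacting chain runs from C6 through N4 to O1. C6-N4 is a triple bond, N4 carries a formal positive charge, and O1 carries a formal negative charge and is bonded to N4 alone. C6 bears an acetyl group, whose carbonyl carbon is bonded directly to it.

The other molecule, `CC[C:8]#[C:5]C(=O)OC`, is the alkyne. C5-C8 is its triple bond. C5 bears a methyl ester group and C8 bears an ethyl group, and neither atom carries a hydrogen.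

Which bonds must change? Two bonds form, both between the molecules. C6-C5 forms, joining the acetyl-bearing carbon of the nitrile oxide to the ester-bearing carbon of the alkyne. O1-C8 forms, joining the oxygen of the nitrile oxide to the ethyl-bearing carbon. C6-N4 drops to a double bond, and C5-C8 drops to a double bond as well. N4-O1 is drawn as a single bond on both sides of the arrow.

And what do you have at the end? You have an isoxazole, its ring closed by the new bonds C6-C5 and O1-C8, with N4 and O1 now neutral. In that ring C8 bears the ethyl group, C6 bears the acetyl group, and C5 bears the methyl ester group.

B3LYP-D3(BJ)/def2-SVP for energies, geometries and harmonic frequencies alike, ideal gases at 298.15 K and 1 atm each; in this class two molecules meet at the saddle point, and barriers count from the separated molecules. From electronic to Gibbs free energy a barrier adds three changes: zero-point energy, thermal enthalpy, and entropy times minus the temperature. 6.0 kcal/mol in electronic energy, 20.0 kcal/mol in free energy: a correction of +14.0 kcal/mol. By itself the entropy term is +13.8 kcal/mol: two molecules that moved freely are one unit at the saddle point, and that motion is now vibration. Four in five of 118 counted reactions of the class show a correction from +11.8 kcal/mol to +15.2 kcal/mol, median +13.4 kcal/mol; here it lies inside that range. Adding 13.4 kcal/mol to the electronic barrier of each of these reactions gave the one in free energy to within 1.8 kcal/mol in at least four cases in five: the margin to keep. For this reaction the sum is 19.4 kcal/mol, the computed barrier 20.0 kcal/mol: a gap of 0.6 kcal/mol, inside the margin.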